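`C=[C:9]([N:7]=[C:6]=N)[C:5](=O)O`

Start with the groups as drawn on the left-hand side: C9 carries a methylene end through a double bond, a carboxylic acid group through its carbon C5, and N7 through a single bond. Now the whole step as drawn: `C=[C:9]([N:7]=[C:6]=N)[C:5](=O)O>>[H]/N=[C:6](/[N:7]=[C:9]=C)[C:5](=O)O`. What is called its class here: steps of two public data sets, computed anew, whose bonds form, break and change in order between the same elements and in the same pattern as this one's.

What is the reactant, then? You are looking at a carbodiimide unit and a carboxylic acid group on one alkene carbon. N7 is drawn double to C6, and C6 is drawn double to an end nitrogen that has no label and bears one hydrogen. Neither N7 nor C6 carries a hydrogen of its own. And C5? It bears a carbonyl oxygen and a hydroxyl group, and its third bond is the one to C9.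

What happens in the step? The acid group changes its carbon: C5-C9 breaks and C5-C6 forms. Its own bonds to oxygen are the same on both sides. The drawn C9-N7 single bond rises to a double bond, and N7-C6 drops to a single bond. At the saddle point C5, C6, N7 and C9 form a ring of four atoms. The methylene end and the end nitrogen keep their double bonds, and every hydrogen stays on its atom.

What is new in the product? You get a ketenimine unit, with C9 double-bonded to N7 and to the methylene end, and an imine carbon at C6, which now bears the acid group, N7 and the end nitrogen with its hydrogen.

Barriers from the minimum at the reactant end of the path, in electronic energy, in the gas phase, on geometries optimised at B3LYP-D3(BJ)/def2-SVP. Between M06-2X/def2-TZVP and ωB97M-V/def2-TZVP this step's barrier moves by -1.5 kcal/mol: from 91.1 kcal/mol to 89.6 kcal/mol. Among the 135 steps of its class computed alike the median move is +0.7 kcal/mol; between -1.7 kcal/mol and +2.5 kcal/mol lie eight of ten: this step lies inside that span. Add the class's median to a barrier at M06-2X/def2-TZVP: in eight of ten or more of these steps the sum lay within 2.4 kcal/mol of the barrier at ωB97M-V/def2-TZVP; on a next step of the class allow for as much. For this step too the sum came within the allowance: 91.8 kcal/mol, 2.2 kcal/mol from its barrier at ωB97M-V/def2-TZVP; without the median added the miss is 1.5 kcal/mol; this step is itself among the 135 steps counted.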